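If the ethyl group on this furan is swapped for an acetamido group, what happens to the barrier for adding the aldehyde across the ring?

Begin with the drawing: `CC[c:6]1o[cH:4][cH:3][cH:1]1.FC(F)C[CH:5]=[O:2]>>CC[C@:6]12O[C@H:4]([CH:3]=[CH:1]1)[C@H:5](CC(F)F)[O:2]2`. The furan `CC[c:6]1o[cH:4][cH:3][cH:1]1` carries its ethyl group on C6, beside the ring oxygen, while C4, across that oxygen, carries only hydrogen. The aldehyde `FC(F)C[CH:5]=[O:2]` brings C5 and O2, with a difluoroethyl chain on C5. Two bonds form, C4-C5 and C6-O2. In the same step C5-O2, C3-C4 and C1-C6 drop to single bonds and C3-C1 rises to a double bond. The path followed here is endo, through a ring of six reacting atoms. In the second member, `CC(=O)N[c:6]1o[cH:4][cH:3][cH:1]1`, an acetamido group stands on C6 through its nitrogen, and the aldehyde is unchanged. The one change sits directly on C6, an atom that gains a bond.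

The forecaster reasoned that positive charge would build at C6 in the transition state. It thought that a group on C6 able to ease that charge would lower the barrier directly. The ethyl group should help only weakly. The nitrogen lone pair of the acetamido group should spread that charge, and the amide hydrogen might also reach the negative O2. The forecaster concluded that the acetamido member would have the lower barrier, and it judged that the gap would be clear.

Unless the sentence names something else, read every energy as electronic energy at ωB97M-V/def2-TZVP on geometries from B3LYP-D3(BJ)/def2-SVP in the gas phase and every barrier as measured from the separated molecules. On the two barriers, the blind forecast that the acetamido member would have the lower barrier holds: the barrier in electronic energy above the separated molecules at ωB97M-V/def2-TZVP//B3LYP-D3(BJ)/def2-SVP in the gas phase for the acetamido member, 17.1 kcal/mol, is lower than that for the ethyl member, 20.9 kcal/mol. In the calculation, the barrier in electronic energy above the separated molecules at ωB97M-V/def2-TZVP//B3LYP-D3(BJ)/def2-SVP in the gas phase of the acetamido member lies 3.8 kcal/mol below that of the ethyl member. The blind forecast of 3.5 kcal/mol for the gap by which the acetamido member would lie below the other, both barriers taken in electronic energy above the separated molecules at ωB97M-V/def2-TZVP//B3LYP-D3(BJ)/def2-SVP in the gas phase, came out 0.3 kcal/mol too small, which counts as a hit.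

Now look at each transition state. The bond orders are of Wiberg's kind, in the IAO basis, at B3LYP-D3(BJ)/def2-SVP. The changed group sits on C6. The bond to ask about next is C6-O2, the one that closes on that very atom. For this bond, C6-O2 stands at 37% of its change in bond order at the transition state of the ethyl member, while C6-O2 stands at 32% of its change in bond order at the transition state of the acetamido member. C4-C5 is the other bond that forms, on the ring carbon across the oxygen from C6. At that bond, C4-C5 stands at 67% of its change in bond order at the transition state of the ethyl member, and C4-C5 stands at 72% of its change in bond order at the transition state of the acetamido member. Within each member, at the transition state of the ethyl member, C6-O2 is less advanced than C4-C5, and at the transition state of the acetamido member, C4-C5 is further along than C6-O2.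

Taking the two new bonds as a pair, the mean share of their change in bond order that the two forming bonds have made at the transition state of the ethyl member, 52%, and that at the transition state of the acetamido member, 52%, are about the same. On how evenly they change, the synchronicity at the transition state of the ethyl member, 0.72, is larger than that at the transition state of the acetamido member, 0.61. The transition state is central in both members. At the end of the step, the reaction energy in electronic energy between the separate, relaxed molecules of the two sides at ωB97M-V/def2-TZVP//B3LYP-D3(BJ)/def2-SVP in the gas phase for the ethyl member, -2.8 kcal/mol, and that for the acetamido member, -3.7 kcal/mol, are about the same. For the method that supplied the geometries, the barrier in electronic energy above the separated molecules at B3LYP-D3(BJ)/def2-SVP in the gas phase for the ethyl member, 18.4 kcal/mol, is higher than that for the acetamido member, 14.7 kcal/mol.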